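`C[C:7]1=[CH:5][C:6](=O)[C@H:1]1Oc1ccccc1`

A: C1 carries the phenoxy group and one hydrogen, its neighbour C7 carries the methyl group, C6, also bonded to C1, is the carbonyl carbon, and C5 carries one hydrogen. The step as drawn is `C[C:7]1=[CH:5][C:6](=O)[C@H:1]1Oc1ccccc1>>C/[C:7]([CH:5]=[C:6]=O)=[CH:1]\Oc1ccccc1`.

B: What kind of ring is that in the reactant?

A: A four-membered ring, a cyclobutenone, with one carbon-carbon double bond and a ketone carbonyl inside it.

B: Which ring bond goes?

A: C6-C1 breaks, the single bond between the carbonyl carbon and the carbon bearing the phenoxy group. That opens the ring.

B: Does any new connection between atoms appear?

A: None. Each of the other three ring bonds stays in place, and its order changes. Reactant and product are isomers: nothing enters or leaves.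

B: Walk me round the ring, then.

A: C6-C5 rises to a double bond. C7-C1 rises to a double bond. C5-C7, the double bond of the ring, drops to a single bond.

B: What does the carbonyl group become?

A: Its carbon C6 keeps the oxygen and ends with two double bonds, one to oxygen and one to C5, and it has no other neighbour. That is a ketene end.

B: And the substituents?

A: They stay bonded where they are: the methyl group on C7, the phenoxy group on C1. The product is an open-chain vinylketene, and C5 links the ketene unit to C7.

B: What of the stereocentre at C1?

A: It is gone as drawn. C1 is now a doubly bonded carbon with the phenoxy group and one hydrogen, and the phenoxy group stands cis to the methyl group across C7-C1.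

B: How high is the saddle point between the two structures?

A: Energies are electronic, at B3LYP-D3(BJ)/def2-SVP; the barrier is counted from the minimum at the reactant end of the path; each number in a solvent rests on single points at the gas-phase geometries and is set against the gas phase; 0.5 kcal/mol or less counts as about the same.

B: In the calculation, the opening of this ring to the ketene has a barrier of 22.5 kcal/mol in the gas phase.

A: In acetonitrile the conductor-like model raises the barrier by 1.7 kcal/mol and SMD raises it by 2.1 kcal/mol.

B: In toluene the conductor-like model raises the barrier by 0.9 kcal/mol and SMD raises it by 1.3 kcal/mol.

A: In the conductor-like model the barrier comes out 0.8 kcal/mol higher in acetonitrile than in toluene.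

B: By charge is meant the IAO charge.

A: The labelled atoms are the ring carbons C1, C5, C6 and C7: C6-C1 breaks, C6-C5 and C7-C1 each rise to a double bond, and C5-C7 drops to a single bond. The labelled atoms bear about as much charge, whatever its sign, at the transition state as at the reactant end of the path.

B: Take 100 steps computed alike whose labelled atoms bear about as much charge, signs aside, at the transition state: acetonitrile in the conductor-like model lowers the barrier in 51 of them, leaves it about the same in 33 and raises it in 16; this step is among the 16 with the higher barrier; in SMD acetonitrile raises this step's barrier.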